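`CO[C:1](=O)[C@:5]1(C)[CH:7]=[CH:4][CH:2]=[C:6]1OC`

Ring carbon C5 of the reactant carries a methyl group and the ester group, whose carbon is C1. Its ring neighbours are C7, with one hydrogen, and C6, with a methoxy group. The change as drawn is `CO[C:1](=O)[C@:5]1(C)[CH:7]=[CH:4][CH:2]=[C:6]1OC>>CO[C:1](=O)[C@H:7]1[C:5](C)=[C:6](OC)[CH:2]=[CH:4]1`.

The step drawn here, read from left to right, is a [1,5]-sigmatropic shift of an acyl group around a cyclopentadiene ring.

Which bonds change? C1-C7 forms and C1-C5 breaks. C5-C6 and C4-C2 rise to a double bond, while C7-C4 and C2-C6 drop to a single bond. The methyl group stays on C5 and the methoxy group stays on C6, and in the product C7 carries both its hydrogen and the ester group.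

How high should the climb be? The forecaster reasoned that the ester carbon would bridge C5 and C7 in a cyclic transition state. It reasoned that the carbonyl pi system could interact with the ring pi system in that geometry. The forecaster judged that the methoxy group and the ester group would act as a push-pull pair and should stabilise the bridge. It thought that the rehybridising of C5 should ease the transition state further.

Where should the step end? The forecaster reasoned that the product should lie below the reactant. It argued that a diene with both a methyl and a methoxy group should be more stable than one with the methoxy group alone. It expected a further gain once the methyl group and the ester group no longer shared one carbon.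

What does the saddle point cost? For all that comes next, the level is ωB97M-V/def2-TZVP//B3LYP-D3(BJ)/def2-SVP in the gas phase, the energies are given in electronic energy and a barrier is counted from the reactant at its lowest located minimum, unless something else is named. The calculation finds a 33.0 kcal/mol barrier at ωB97M-V/def2-TZVP//B3LYP-D3(BJ)/def2-SVP in the gas phase, in electronic energy, above the reactant at its lowest located minimum. The blind forecast of 25.0 kcal/mol for the barrier in electronic energy above the reactant at its lowest located minimum at ωB97M-V/def2-TZVP//B3LYP-D3(BJ)/def2-SVP in the gas phase proved 8.0 kcal/mol too low.

What happens to that figure in other kinds of energy? Zero-point vibration comes first, with a 31.5 kcal/mol barrier at ωB97M-V/def2-TZVP//B3LYP-D3(BJ)/def2-SVP in the gas phase, in electronic energy with zero-point energy, above the reactant at its lowest located minimum. Enthalpy is next, with a 31.4 kcal/mol barrier at ωB97M-V/def2-TZVP//B3LYP-D3(BJ)/def2-SVP in the gas phase, in enthalpy, above the reactant at its lowest located minimum.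

The free energy of activation is the difference in free energy between the transition state and the reactant. Its plain form stands at a 32.0 kcal/mol barrier at ωB97M-V/def2-TZVP//B3LYP-D3(BJ)/def2-SVP in the gas phase, in free energy (harmonic, 1 atm), above the reactant at its lowest located minimum. Another treatment of the low modes brings a 31.7 kcal/mol barrier at ωB97M-V/def2-TZVP//B3LYP-D3(BJ)/def2-SVP in the gas phase, in free energy (low modes after Grimme, 1 atm), above the reactant at its lowest located minimum. The standard state is the last thing to vary, and here the two treatments bring a 32.0 kcal/mol barrier at ωB97M-V/def2-TZVP//B3LYP-D3(BJ)/def2-SVP in the gas phase, in free energy (harmonic, 1 M), above the reactant at its lowest located minimum and a 31.7 kcal/mol barrier at ωB97M-V/def2-TZVP//B3LYP-D3(BJ)/def2-SVP in the gas phase, in free energy (low modes after Grimme, 1 M), above the reactant at its lowest located minimum.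

From where is the count made? The minimum at the reactant end of the path is a starting point of its own. Counted from there, the step has a 33.0 kcal/mol barrier at ωB97M-V/def2-TZVP//B3LYP-D3(BJ)/def2-SVP in the gas phase, in electronic energy, above the minimum at the reactant end of the path.

Where does the step lead? The step ends with a reaction energy of 0.9 kcal/mol at ωB97M-V/def2-TZVP//B3LYP-D3(BJ)/def2-SVP in the gas phase, in electronic energy, between the reactant and the product, each at its lowest located minimum. The blind forecast of -4.0 kcal/mol for the reaction energy in electronic energy between the reactant and the product, each at its lowest located minimum at ωB97M-V/def2-TZVP//B3LYP-D3(BJ)/def2-SVP in the gas phase proved 4.9 kcal/mol too low. The path carries a reaction energy of 1.5 kcal/mol at ωB97M-V/def2-TZVP//B3LYP-D3(BJ)/def2-SVP in the gas phase, in electronic energy, between the minima at the two ends of the path. The calculation also holds a reaction energy of 0.7 kcal/mol at B3LYP-D3(BJ)/def2-SVP in the gas phase, in electronic energy, between the minima at the two ends of the path.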